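In the reaction `Cc1n(Cc2cc3ccccc3oc2=O)[c:8]c(c(=O)c1)OC[CH:5]=[CH2:7]>>c1(oc2ccccc2cc1Cn1c(C)cc(=O)c2OC[CH:5][CH2:7][c:8]21)=O`, the ring atom C8 stands between the ring nitrogen and the ring carbon that bears the allyloxy oxygen. It carries no hydrogen and is drawn as the radical centre. The other reacting atoms lie in the allyl group, where C7 is the terminal methylene end of the double bond and C5 is joined to the methylene group on the ether oxygen. The drawing shows a six-membered ring closure by an aryl radical onto an allyl group. The one bond that forms is C7-C8, and C7-C5 becomes single, which leaves the radical centre on C5.

The forecaster reasoned that a strong sigma bond replacing a pi bond should make the step strongly exothermic, with an early transition state and a small intrinsic barrier. It expected the tether to raise the cost because the chain would have to bend for C7 to reach the in-plane orbital at C8. Freezing the rotations of the allyl chain should add an entropy penalty. The forecaster reasoned that an early transition state should keep the forming bond long, and that ring constraints might compress it slightly.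

The optimised transition state has a C7-C8 separation of 2.33 Å at the saddle, beside C7-C5 measuring 1.34 Å in the transition structure. The guess of 2.30 Å for C7-C8 is 0.03 Å shorter than the calculated value. The reactant has C7-C5 measuring 1.32 Å at the reactant end of the path. In the product, the calculation returns a C7-C5 separation of 1.48 Å at the product end, with C7-C8 measuring 1.51 Å in the path's last minimum.

For the energies, values are gas-phase free energy (1 atm, 298 K, Grimme's treatment of low modes), measured from the starting minimum. A neural network potential named OrbMol v2 produced the energies and coordinates. The step has an 8.4 kcal/mol barrier. The blind guess of 8.0 kcal/mol for the barrier lies 0.4 kcal/mol under the calculated value. For the balance of the whole step, the calculation yields a reaction energy of -33.7 kcal/mol between the two end minima. The path started from one initial conformer. The potential approximates ωB97M-V/def2-TZVPD.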